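`Fc1ccccc1[C@:7]12[CH:2]=[CH:4][C@H:9]([CH:11]=[CH:1]1)[CH2:5][CH2:6]2`

The bonds to reckon with are C7-C6 and C9-C5, in this step: `Fc1ccccc1[C@:7]12[CH:2]=[CH:4][C@H:9]([CH:11]=[CH:1]1)[CH2:5][CH2:6]2>>Fc1ccccc1-[c:7]1[cH:2][cH:4][cH:9][cH:11][cH:1]1.[CH2:5]=[CH2:6]`. The step drawn here, read from left to right, is a retro-Diels-Alder loss of an alkene from a bicyclooctadiene to an arene.

The reactant `Fc1ccccc1[C@:7]12[CH:2]=[CH:4][C@H:9]([CH:11]=[CH:1]1)[CH2:5][CH2:6]2` has a cage of eight carbons. Two bridgehead atoms, C7 and C9, are joined by three bridges of two carbons each. One bridge is the double bond C2-C4, a second is the double bond C1-C11, and the third is the saturated pair C5 and C6, two methylene carbons joined by a single bond. C6 is attached to C7, and C5 is attached to C9. C7 carries a fluorophenyl group and no hydrogen. The fluorine of that group sits on the ring carbon next to the one bonded to C7. C9 carries one hydrogen. The atoms C7, C2, C4, C9, C11 and C1 make a six-membered ring with two double bonds, separated on either side by C7 and C9.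

Two bonds break, C7-C6 and C9-C5. They are the only links between the saturated bridge and the bridgeheads, so that bridge comes away as a separate molecule. C5-C6 rises to a double bond, which gives ethene, `C=C`. No bond forms between atoms that start apart. In the six-membered ring, C7-C2, C7-C1, C4-C9 and C9-C11 gain double-bond character, while C2-C4 and C11-C1 give up double-bond character. What is new in `Fc1ccccc1-[c:7]1[cH:2][cH:4][cH:9][cH:11][cH:1]1` is a benzene ring built from those six carbons, with the fluorophenyl group on C7 and a hydrogen on C9. The fluorophenyl ring appears the same on both sides of the reaction.

In this class one molecule passes through the saddle point; level, geometries and harmonic frequencies: B3LYP-D3(BJ)/def2-SVP, gas phase; both barriers count from the reactant at its lowest located minimum. The energy that vibrations keep at absolute zero, the zero-point energy, differs between starting point and saddle point: that difference is added. This reaction's barrier: 26.2 kcal/mol in electronic energy, 23.8 kcal/mol with zero-point energy; the correction is -2.4 kcal/mol. In the 113 reactions counted for this class the median correction is -2.7 kcal/mol, four in five from -3.0 kcal/mol to -2.5 kcal/mol. Taking 2.7 kcal/mol off the electronic barrier of each of these reactions gave the one with zero-point energy to within 0.3 kcal/mol in at least four cases in five: the margin to keep. For this reaction the median correction gives 23.5 kcal/mol, the computed barrier 23.8 kcal/mol: a gap of 0.3 kcal/mol, inside the margin. On the same geometries the more reliable ωB97M-V/def2-TZVP gives this step an electronic barrier of 34.1 kcal/mol.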